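`C[S:5]Cc1cc(F)cc(F)c1.C=C[CH2:2][Cl:7]`

Notes for later, one step only. S5 is a sulfide sulfur with two carbons on it: a methyl group and a methylene that leads to a benzene ring carrying two fluorines, each meta to that methylene. C2 is a methylene with a vinyl group on one side and Cl7 on the other. Cl7 has C2 as its only neighbour. The step as drawn: `C[S:5]Cc1cc(F)cc(F)c1.C=C[CH2:2][Cl:7]>>C=C[CH2:2][S@+:5](C)Cc1cc(F)cc(F)c1.[Cl-:7]`. Reading left to right, S5-C2 forms and C2-Cl7 breaks, so two neutral molecules give a sulfur with a formal plus charge and a free chloride with a formal minus charge. The step drawn here, read from left to right, is a bimolecular alkylation of a sulfide by an alkyl halide to a sulfonium salt.

From the structures alone, the forecaster reasoned that S5 would attack C2 from the side opposite Cl7. The forecaster thought the two fluorines would pull mildly on the sulfur and leave it a somewhat weaker nucleophile. The double bond next to C2 should ease the barrier by conjugation with the partly positive carbon. A polar medium should stabilize the separating charges as well. From these points the forecaster inferred one definite figure for the barrier. The forecaster expected the forming and breaking bonds to change together through a single transition state. It expected no discrete carbocation, no pentacoordinate intermediate and no shoulder on a path of a single stage. The forecaster judged that the transition state would be central.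

Now the calculation. Conventions for everything below: barriers are counted from the complex of the two partners; unless something else is named they are given in electronic energy, in a conductor-like polarizable continuum model of acetonitrile, at B3LYP-D3(BJ)/ma-def2-SVP (with p functions on hydrogen); the geometries were optimised in that medium too. The bond orders are of Wiberg's kind, in the IAO basis and the charges are IAO charges.

Following S5, C2 and Cl7 in the calculation: 2% into the stretch of the path in which the bonds change, the electronic energy at B3LYP-D3(BJ)/ma-def2-SVP (with p functions on hydrogen) in a conductor-like polarizable continuum model of acetonitrile stands at 4.6 kcal/mol above the complex of the two partners; S5-C2 is 3.07 Å long (bond order 0.03), C2-Cl7 is 1.96 Å long (0.84).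

Where does the transition state lie? The transition state lies at 49% of the stretch of the path in which the bonds change. The blind forecast that the transition state would be central holds: judged by how far the bond changes have come at the transition state, 50% on average (under 40% early, over 60% late), the transition state is central; the per cent of the stretch says where it lies on the way, which is another measure.

How high is the saddle point? The saddle point carries a barrier of 25.2 kcal/mol in electronic energy above the complex of the two partners at ωB97M-V/def2-TZVP//B3LYP-D3(BJ)/ma-def2-SVP (with p functions on hydrogen) in a conductor-like polarizable continuum model of acetonitrile. Beside it stands a barrier of 14.3 kcal/mol in electronic energy above the complex of the two partners at B3LYP-D3(BJ)/ma-def2-SVP (with p functions on hydrogen) in a conductor-like polarizable continuum model of acetonitrile. The blind forecast of 19.0 kcal/mol for the barrier in electronic energy above the complex of the two partners at B3LYP-D3(BJ)/ma-def2-SVP (with p functions on hydrogen) in a conductor-like polarizable continuum model of acetonitrile came out 4.7 kcal/mol too high.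

And the two bonds, do they change together or one after the other? The blind forecast that the two bonds would change together along the path is left without a verdict here.

The profile as a whole: the forecast that the path would run in one stage holds: the path runs in one stage.

Now S5-C2 and C2-Cl7 once more: 97% into the stretch of the path in which the bonds change, the electronic energy at B3LYP-D3(BJ)/ma-def2-SVP (with p functions on hydrogen) in a conductor-like polarizable continuum model of acetonitrile stands at 3.6 kcal/mol above the complex of the two partners; S5-C2 is 2.00 Å long (bond order 0.84), C2-Cl7 is 3.03 Å long (0.04).

At 97% of that stretch the path is not yet at its end: the energy there lies 8.4 kcal/mol above the minimum at the product end of the path. The calculation gives a reaction energy in electronic energy between the minima at the two ends of the path at B3LYP-D3(BJ)/ma-def2-SVP (with p functions on hydrogen) in a conductor-like polarizable continuum model of acetonitrile that comes to -4.8 kcal/mol.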